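`c1cncc([S@@:8]([S:7][CH3:6])=[O:1])c1`

In the reactant, sulfur S8 bears a pyridine ring, attached at a carbon beta to the ring nitrogen, and is also bonded to the oxygen O1 and the sulfur S7. S7 in turn carries a methyl group, whose carbon is C6 and one of whose hydrogens is H6. Drawn from left to right, the reaction is `c1cncc([S@@:8]([S:7][CH3:6])=[O:1])c1>>[CH2:6]=[S:7].c1cncc([S:8][OH:1])c1`. As drawn, from left to right, this step is a syn elimination of a thiosulfinate over five centres, giving a thiocarbonyl compound and a sulfenic acid. The one molecule on the left is `[CH3:6][S:7][S@@:8](=[O:1])c1cccnc1`, a thiosulfinate in which O1 is drawn doubly bonded to S8 and S8 is a stereocentre. Two molecules stand on the right. One is `[CH2:6]=[S:7]`, thioformaldehyde, the thiocarbonyl compound of the class, built from C6 and S7, with two hydrogens on C6. The other is the sulfenic acid `[OH:1][S:8]c1cccnc1`, which has a hydroxyl group on S8, with H6 as its hydrogen. The new bond on the product side is H6-O1. The bonds H6-C6 and S7-S8 are gone. C6-S7 rises to a double bond. The sulfur-oxygen bond at S8 is drawn double on the left and single on the right. S8 has three bonded neighbours in the thiosulfinate and two in the sulfenic acid, where the drawing shows no stereocentre. No atom on either side carries a formal charge. The five centres of the class are H6, C6, S7, S8 and O1. Energies, geometries and harmonic frequencies alike come from B3LYP-D3(BJ)/def2-SVP, gas phase; for both reaction energies the reactant side's energy is taken off the product side's: a difference between the separate, relaxed molecules of the two sides; in this class one molecule becomes two; free energies are for ideal gases at 298.15 K, each species at 1 atm. This step's reaction energy: 19.6 kcal/mol in electronic energy, 5.9 kcal/mol in free energy; the correction is -13.7 kcal/mol. The entropy term alone comes to -11.6 kcal/mol: two molecules move and turn freely where one did, and what was vibration is now free motion; zero-point energy and thermal enthalpy make up the other -2.1 kcal/mol of the correction. Leaving the class aside and counting all 8,144 computed steps in which one molecule becomes two, none larger than 24 non-hydrogen atoms, the middle one of the corrections is -15.1 kcal/mol; four in five stay between -17.1 kcal/mol and -13.3 kcal/mol; for a similar step of a class not counted here: take 15.1 kcal/mol off its electronic reaction energy; margin 2.0 kcal/mol. The margin is too narrow for some kinds of splitting, though, which take off about 18 kcal/mol. Set apart as this class, 83 counted steps show a median correction of -14.2 kcal/mol, with -15.4 kcal/mol to -13.5 kcal/mol for four in five; this step's own correction lies inside that range. The reaction energy in free energy of a further step of this class is estimated by its electronic reaction energy less 14.2 kcal/mol, the margin being 1.2 kcal/mol, as far as that range reaches from the median; such a margin covers the correction alone and says nothing of how accurate either reaction energy is. The coarser rule, worked on this step, gives 4.5 kcal/mol where the calculation has 5.9 kcal/mol: 1.4 kcal/mol apart, inside the coarser rule's margin of 2.0 kcal/mol. Worked with the class's median, 19.6 kcal/mol less 14.2 kcal/mol comes to 5.4 kcal/mol, 0.5 kcal/mol from the computed 5.9 kcal/mol, inside the class's margin of 1.2 kcal/mol; here the class's rule comes nearer.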